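Here is the case for today, and I want you to read it off the board with me: `O=[C:9]1[CH2:7][C:1](C2CCC2)=[CH:8][CH2:3][O:4]1>>O=[C:9]=[O:4].C1CC([C:1](=[CH2:7])[CH:8]=[CH2:3])C1`.

Which bonds have to be made and which broken? Two bonds break, C7-C9 and C3-O4. Nothing joins two atoms that were apart, so the making here is all extra bond order between neighbours. C7-C1 rises to a double bond, C8-C3 rises to a double bond, and O4-C9 rises to a double bond. C1-C8 drops to a single bond.

Now look at what you start from. What is `O=[C:9]1[CH2:7][C:1](C2CCC2)=[CH:8][CH2:3][O:4]1`? It is a six-membered lactone. Walk round it from C9, the carbonyl carbon, to the methylene carbon C7, on to C1, across the ring double bond to C8, then to the methylene carbon C3, then to the ring oxygen O4, and back to C9. C1 carries a cyclobutyl group, and none of the bonds of that group appears among the changes.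

What comes out? Cut C7-C9 and C3-O4, and the ring falls into two fragments. One holds C9 with its two oxygens, and that is carbon dioxide, `O=C=O`. The other is a chain of C7, C1, C8 and C3, with the cyclobutyl group still on C1. Along that chain, C7-C1 and C8-C3 are the double bonds and C1-C8 is the single bond between them, which gives the diene `[CH2:3]=[CH:8][C:1](=[CH2:7])C1CCC1`. C7 and C3 end as its two methylene ends, and C1 and C8 as its inner carbons.

You can do the bookkeeping with three curved arrows: one from C7-C9 into C7-C1, one from C1-C8 into C8-C3, and one from C3-O4 into O4-C9. The two breaking bonds lie on either side of O4-C9, and all six ring bonds stand in your list of changes.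

Each number in a solvent rests on single points at the gas-phase geometries, in electronic energy at B3LYP-D3(BJ)/def2-SVP, and is set against the gas phase; the barrier is counted from the minimum at the reactant end of the path; up to 0.5 kcal/mol counts as about the same. The calculation gives this loss of carbon dioxide a barrier of 37.1 kcal/mol in the gas phase. For acetonitrile, the conductor-like model lowers the barrier by 3.0 kcal/mol; SMD lowers it by 2.1 kcal/mol. For toluene, the conductor-like model lowers the barrier by 1.5 kcal/mol; SMD lowers it by 0.7 kcal/mol. In the conductor-like model the barrier comes out 1.5 kcal/mol lower in acetonitrile than in toluene. Charges are IAO charges. The labelled atoms are the ring atoms of the lactone as drawn, C1, C3, O4, C7, C8 and C9, and at them C7-C9 and C3-O4 break, C7-C1, C8-C3 and O4-C9 rise to double bonds, and C1-C8 drops to a single bond. The labelled atoms bear 0.28 e more charge, whatever its sign, at the transition state than at the reactant end of the path. Of every 100 steps computed alike whose labelled atoms bear over 0.10 e more charge, signs aside, at the transition state, acetonitrile in the conductor-like model lowers the barrier in 64, leaves it about the same in 20 and raises it in 16: this step is one of the 64 with the lower barrier; in SMD acetonitrile lowers this step's barrier.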